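Notes to self on this step. The forecaster saw the drawn structures, the bonds that change, the level, the medium and what was asked, and it saw no number of the calculation. Partner A is `O=c1[cH:5][c:8](C(F)(F)F)[cH:9][cH:1]o1`, which bears C1, C5, C8 and C9, and partner B is `[CH:3]#[C:4]C(C)=O`, which bears C3 and C4.

Reading the drawing first. In partner A, C1 is bonded to the ring oxygen and to C9, C5 is bonded to the ring carbonyl carbon and to C8, and the trifluoromethyl group stands on C8. In partner B, C3 is the terminal alkyne carbon and C4 carries the acetyl group. C5-C4 and C1-C3 form, so the two alkyne carbons end up joined across the ring of partner A.

The forecaster mistook C1 for the electron-rich end of the diene, which in this pyrone is C5. It reasoned that the ketone made C3 electrophilic. From its mistaken view of C1, the forecaster concluded that C1-C3 was the polarity-matched pairing and should run ahead, while C5-C4 should lag. It guessed a length for each bond along those lines.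

For the barrier, the forecaster thought partner A would have to give up its ring delocalization. It thought the linear alkyne would have to bend. The trifluoromethyl group on C8 was thought to work against the electron flow toward partner B. The forecaster argued that the ketone would keep the barrier from being extreme. From these costs it guessed a height above the complex of the two partners. The forecaster judged that one developed bond and one still long bond should place the saddle point centrally along the path.

Now the calculation. Barriers are counted from the complex of the two partners; unless something else is named they are given in electronic energy, in the gas phase, at ωB97M-V/def2-TZVP//B3LYP-D3(BJ)/def2-SVP. The path runs in one stage.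

The price of getting the partners into position comes first: it takes 19.9 kcal/mol of electronic energy to distort partner A into its transition-state shape at B3LYP-D3(BJ)/def2-SVP in the gas phase. For the other partner the price is 11.8 kcal/mol of electronic energy to distort partner B into its transition-state shape at B3LYP-D3(BJ)/def2-SVP in the gas phase. Set against both stands an electronic interaction energy of -17.6 kcal/mol between the two distorted partners at the transition state at B3LYP-D3(BJ)/def2-SVP in the gas phase.

Now the height of the climb. The barrier in electronic energy above the complex of the two partners in the gas phase, always with the saddle point and the minima on both sides as optimised at B3LYP-D3(BJ)/def2-SVP, comes to 22.0 kcal/mol at B3LYP-D3(BJ)/def2-SVP, 24.7 kcal/mol at M06-2X/def2-TZVP, 19.0 kcal/mol at PBE0-D3(BJ)/def2-TZVP, 25.5 kcal/mol at ωB97X-D/6-311+G(d,p) and 24.5 kcal/mol at ωB97M-V/def2-TZVP. The blind forecast of 24.0 kcal/mol for the barrier in electronic energy above the complex of the two partners at ωB97M-V/def2-TZVP//B3LYP-D3(BJ)/def2-SVP in the gas phase lies 0.5 kcal/mol under the calculated value and counts as a hit. The path closes with a -38.5 kcal/mol reaction energy in electronic energy between the minima at the two ends of the path at ωB97M-V/def2-TZVP//B3LYP-D3(BJ)/def2-SVP in the gas phase.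

Next the geometry of the saddle point, one forming bond at a time. The optimised structure has C5-C4 at 2.35 Å at the transition state. The forecast of 2.50 Å for C5-C4 is 0.15 Å longer than the calculated value and counts as a hit. The other new bond stands with C1-C3 at 2.09 Å. The forecast of 2.15 Å for C1-C3 is 0.06 Å longer than the calculated value and counts as a hit. For scale, the finished bonds come as C5-C4 at 1.53 Å at the product end of the path and C1-C3 at 1.52 Å.

Last question: where on the path does the saddle point sit? Charges are IAO charges and bond orders are Wiberg bond orders in the IAO basis, at B3LYP-D3(BJ)/def2-SVP. The two new bonds show a C5-C4 bond order of 0.26 at the transition state and a C1-C3 bond order of 0.40. Around the old ring the computed structure has a C8-C9 bond order of 1.41, a C5-C8 bond order of 1.40 and a C9-C1 bond order of 1.34. The old alkyne link stands at a C4-C3 bond order of 2.41. C5-C4 has covered 27% of the way to its product bond order, and C1-C3 has covered 40% of the way to its product bond order. On average the two forming bonds stand at 34% of their change in bond order. The saddle point also carries a synchronicity of 0.80 at the transition state. The blind forecast that the transition state would be central does not hold: the saddle point is early.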